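Student: For the step `C[N:9]1[C:3](=[O:2])[C:5](=O)[C:8](Cl)=[C:4]1c1ccc(F)cc1>>C/[N:9]=[C:4](\c1ccc(F)cc1)[C:8](Cl)=[C:5]=O.[C-:3]#[O+:2]`, how far along its path does the saddle point lie, and where does that stand among steps of its class?

Tutor: Two bonds have to break, N9-C3 and C3-C5, and both of them end on C3. Keep those two cuts in mind as we read the structures. As drawn, from left to right, this step is a loss of carbon monoxide from a pyrrole-2,3-dione to an imidoylketene.

The reactant `C[N:9]1[C:3](=[O:2])[C:5](=O)[C:8](Cl)=[C:4]1c1ccc(F)cc1` is a five-membered ring of N9, C3, C5, C8 and C4, so let us walk round it. N9 carries a methyl group and is bonded to C3 and to C4. C3 is a carbonyl carbon bearing O2, and its other neighbour is C5, which is a carbonyl carbon as well, so the ring holds two carbonyl groups side by side. C5 is bonded to C8, which carries a chlorine atom. C8 is double-bonded to C4, and C4 carries the para-fluorophenyl group and is bonded to N9, which completes the ring. Beside the two bonds that break, then, stand the methyl group on N9 and the oxygen on C5, while C3 bears O2 alone.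

Now make the two cuts. C3 leaves the ring with O2 and nothing else. That pair is carbon monoxide, `[C-:3]#[O+:2]`, and C3-O2, a double bond in the reactant, stands there as a triple bond. What remains is the open chain `C/[N:9]=[C:4](/[C:8](Cl)=[C:5]=O)c1ccc(F)cc1`, which runs from N9 through C4 and C8 to C5. N9-C4 rises to a double bond, and N9 keeps its methyl group. C8-C4 drops to a single bond, and C4 keeps the para-fluorophenyl group. C5-C8 rises to a double bond, and C5 keeps its oxygen, so C8, C5 and that oxygen make up the ketene end of the chain, with the chlorine atom still on C8. Every pair of atoms bonded in the products is already bonded in the reactant, so the step as drawn forms no new bond. One reactant gives two products, the chain and carbon monoxide.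

At B3LYP-D3(BJ)/def2-SVP in the gas phase: electronic energies, counted from the minimum at the reactant end of the path; a bond's progress is the share made of its change in Wiberg bond order between the path's two ends. The barrier comes to 50.7 kcal/mol, the reaction energy to +43.0 kcal/mol. The saddle point has N9-C3 at 2.16 Å (bond order 0.27) and C3-C5 at 2.31 Å (bond order 0.21). 77%: so far, on the mean, the two breaking bonds have come at the saddle point; over 227 steps of the class, computed alike, the median is 74%, and the middle eight tenths run from 71% to 77%: this step lies at the upper edge of that span, within a point of its end. Up to a reaction energy of +38.0 kcal/mol, their median, these steps make up the less uphill half, with saddle points at a median of 73%; the other half at 76%: in this class the bonds have come less far at the saddle points of the less uphill steps; this step is of the more uphill half. Three classes computed alike, in the order of their median reaction energies, each with that median and with the median of how far the bonds have come at its saddle points: 104 steps of the kind a 1,5-electrocyclisation of a C-vinyl azomethine ylide: -41.0 kcal/mol, 31%; 407 steps of the kind a 1,3-dipolar cycloaddition of a nitrone to an alkene: -20.2 kcal/mol, 39%; this step's own class, 227 steps: +38.0 kcal/mol, 74%. In this step's class the bonds have come within 3 points of the class's median in eight of ten or more of the steps: so much to allow for on a next step of the class; less far the less uphill that next step is. On the same geometries the more reliable ωB97M-V/def2-TZVP gives this step a reaction energy of +34.1 kcal/mol. At ωB97M-V/def2-TZVP the median reaction energy for this step's class would be about +29 kcal/mol in place of +38.0 kcal/mol.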